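`O=[C:3]=[CH:5]Br.COC(OC)[CH:8]=[O:6]>>COC(OC)[C@H:8]1[C@H:5](Br)[C:3](=O)[O:6]1`

`O=[C:3]=[CH:5]Br.FC(F)(F)c1cccc([CH:8]=[O:6])c1>>O=[C:3]1[C@H:5](Br)[C@@H:8](c2cccc(C(F)(F)F)c2)[O:6]1`

Read from left to right, both reactions drawn here are of one class: each is a [2+2] cycloaddition of a ketene with a carbonyl compound to a beta-lactone.

The single change between the two structures is the group on C8, the aldehyde carbon. In the dimethoxymethyl member that group is a carbon bearing two methoxy groups and one hydrogen. In the 3-(trifluoromethyl)phenyl member it is a benzene ring attached to C8, with the trifluoromethyl group meta to that point of attachment. Either way, the varied group sits directly on an atom that gains a bond.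

Everything else in the drawing is common to both members. The ketene partner is bromoketene: C3 carries a doubly bonded oxygen and a double bond to C5, and C5 carries bromine and one hydrogen. In each aldehyde, C8 is doubly bonded to O6 and carries one hydrogen beside the varied group.

Two bonds form. C5-C8 forms between the bromine-bearing ketene carbon and the aldehyde carbon, and C3-O6 forms between the other ketene carbon and the aldehyde oxygen. C5-C3 drops to a single bond, and C8-O6 drops to a single bond.

Each product is a beta-lactone with a four-membered ring. The ring consists of C3, C5, C8 and O6. C3 keeps its doubly bonded oxygen as the lactone carbonyl, C5 holds bromine and hydrogen, and C8 holds hydrogen and the varied group. Both C5 and C8 are drawn as stereocentres with a defined configuration.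

Two barriers that lie 1.0 kcal/mol or less apart count as too close to call; the geometries come from the gas phase for both media; all barriers here are electronic energies from one level, B3LYP-D3(BJ)/def2-SVP; the two barriers have the same kind of zero: the separated molecules.

For the dimethoxymethyl member the barrier in the gas phase is 11.4 kcal/mol, for the 3-(trifluoromethyl)phenyl member it is 11.5 kcal/mol; with 0.1 kcal/mol between the two, the barriers are too close to call.

The dimethoxymethyl member's barrier stands at 12.5 kcal/mol and the 3-(trifluoromethyl)phenyl member's at 8.8 kcal/mol in a conductor-like polarizable continuum model of acetonitrile; the 3-(trifluoromethyl)phenyl member's is the lower by 3.7 kcal/mol.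

Going from the gas phase to the conductor-like model of acetonitrile, the barrier of the dimethoxymethyl member moves by +1.1 kcal/mol, that of the 3-(trifluoromethyl)phenyl member by -2.7 kcal/mol: the gap (the 3-(trifluoromethyl)phenyl member's barrier less the dimethoxymethyl member's) goes from +0.1 kcal/mol to -3.7 kcal/mol and so moves by 3.8 kcal/mol.

Over 455 counted pairs, made of 355 reactions of this class, a gap moves by 0.7 kcal/mol in the median where a barrier moves by 0.9 kcal/mol (sizes alone), and by 1.5 kcal/mol or less in eight pairs of ten; the order that is called in the gas phase, in 332 pairs, stands in the conductor-like model of acetonitrile in 306, is turned round in 5 and is too close to call in 21; this pair is one of those counted.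

Where a further pair of the class comes in, what the gap is in the gas phase serves as the estimate in the conductor-like model of acetonitrile, and eight of ten stay within 1.5 kcal/mol of that; a barrier by itself moves by 0.9 kcal/mol in the median, more than a gap (0.7 kcal/mol) but less than twice as far; these numbers leave aside how near the continuum model comes to the truth.

For this pair the gap's move is 3.8 kcal/mol: beyond the 1.5 kcal/mol that covers eight cases of ten; the order of the two is too close to call in the gas phase and called in the conductor-like model of acetonitrile, with the 3-(trifluoromethyl)phenyl member the lower.

How often such an estimate holds was counted on some computed cases of the class; for further cases it may hold less often.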